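Take a look at the two partners as drawn, and tell me what sits where. The diene is `CC(=O)O/[CH:4]=[CH:7]/[C:6](C)=[CH2:5]`: C4 carries the oxygen of the ester group, C7 next to it carries a hydrogen, C6 carries a methyl group, and C5 is a bare methylene end. The alkyne is `C[C:1]#[C:8]C#N`: C1 carries a methyl group, and C8 carries the cyano group.

What can these two do? The two ends of the diene must bond to the two alkyne carbons, and there are two ways to pair them. Path 1 is `CC(=O)O/[CH:4]=[CH:7]/[C:6](C)=[CH2:5].C[C:1]#[C:8]C#N>>CC(=O)O[C@H:4]1[CH:7]=[C:6](C)[CH2:5][C:1](C)=[C:8]1C#N`: C5-C1 forms and C4-C8 forms. Path 2 is `CC(=O)O/[CH:4]=[CH:7]/[C:6](C)=[CH2:5].C[C:1]#[C:8]C#N>>CC(=O)O[C@H:4]1[CH:7]=[C:6](C)[CH2:5][C:8](C#N)=[C:1]1C`: C5-C8 forms and C4-C1 forms. On either path, C6-C7 rises to a double bond, while C5-C6 and C7-C4 drop to a single bond and C1-C8 drops from a triple to a double bond.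

What might one expect from the structures alone? The forecaster reasoned that the oxygen on C4 would push the density of the diene's highest occupied orbital onto C5. It reasoned that the methyl group on C6 would reinforce that push. The forecaster expected that the cyano group would concentrate the alkyne's empty orbital on C1. The best match should then pair C5 with C1 and C4 with C8. The forecaster argued that path 2 would work against this polarization and would bring the ester group and the methyl group on C1 into one corner. The forecaster expected that path 1 would have the lower barrier, and it expected a clear gap.

Unless something else is named, barriers are counted from the separated molecules and given in electronic energy, in the gas phase, at ωB97M-V/def2-TZVP//B3LYP-D3(BJ)/def2-SVP. The blind forecast that path 1 would have the lower barrier holds: the barrier in electronic energy above the separated molecules at ωB97M-V/def2-TZVP//B3LYP-D3(BJ)/def2-SVP in the gas phase on path 2, 21.7 kcal/mol, is higher than that on path 1, 19.2 kcal/mol. On the size of the gap, the blind forecast of 3.0 kcal/mol for the gap by which path 1 would lie below the other, both barriers taken in electronic energy above the separated molecules at ωB97M-V/def2-TZVP//B3LYP-D3(BJ)/def2-SVP in the gas phase, came out 0.5 kcal/mol too large, which counts as a hit.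

Now follow each path to its transition state. How far apart are the reacting carbons there? Path 1 shows lengths of 2.09 Å for C5-C1 and 2.57 Å for C4-C8 at the transition state of path 1. Bond orders are Wiberg bond orders in the IAO basis, at B3LYP-D3(BJ)/def2-SVP. And how far have the new bonds come? C5-C1 has made 40% of its change in bond order at the transition state of path 1, and C4-C8 has made 17% of its change in bond order.

Turn to path 2, which shows lengths of 2.28 Å for C5-C8 and 2.30 Å for C4-C1 at the transition state of path 2. There, C5-C8 has made 28% of its change in bond order, and C4-C1 has made 28% of its change in bond order.

Now set the two barriers side by side: the barrier in electronic energy above the separated molecules at ωB97M-V/def2-TZVP//B3LYP-D3(BJ)/def2-SVP in the gas phase of path 2 lies 2.5 kcal/mol above that of path 1. Path 1 is favoured over path 2, of the paths computed.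

What sets the two transition states apart? Start with the balance of the two new bonds on each path. At the transition state of path 1, C4-C8 is less advanced than C5-C1. At the transition state of path 2, C5-C8 and C4-C1 are about equally far along.

Where do the saddle points stand along the way from reactants to products? The transition state is early in both paths.

And what about the two products? The reaction energy in electronic energy between the separate, relaxed molecules of the two sides at ωB97M-V/def2-TZVP//B3LYP-D3(BJ)/def2-SVP in the gas phase on path 1, -64.4 kcal/mol, and that on path 2, -64.1 kcal/mol, are about the same.

Finally, look at the same pair of barriers with the method that gave the geometries: the barrier in electronic energy above the separated molecules at B3LYP-D3(BJ)/def2-SVP in the gas phase on path 1, 11.9 kcal/mol, is lower than that on path 2, 16.2 kcal/mol.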